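On seeing `COC(N)CCN` beside `COCC(N)CN`, the forecaster thought of two neighbouring carbons trading substituents. The forecaster pictured the methoxy oxygen and the aminomethyl carbon crossing between the two carbons in one motion. The forecaster reasoned that two sigma bonds would have to be loosened at the same moment, and it reasoned that the bridging contacts would overlap poorly. The amino group on the carbon that gives up the oxygen was expected to help somewhat, since its lone pair should steady positive character there. The oxygen, in the forecaster's view, should tolerate some negative character. Even so, the forecaster concluded that the cost would exceed that of a single migration. The forecaster judged that reactant and product should lie close in energy, so that the saddle point should sit midway. The forecaster assumed that both breaking bonds would be stretched to a like degree, with the carbon-carbon bond expected to be the somewhat longer of the two.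

What do the drawn structures themselves fix? In `C[O:1][CH:9](N)[CH2:3][CH2:8]N`, O1 is bonded to C9, and C3 links C9 to C8. In `C[O:1][CH2:3][CH:9](N)[CH2:8]N`, O1 sits on C3, and C9 is bonded to C8. C9-O1 breaks and C3-C8 breaks; C3-O1 forms and C9-C8 forms. The link between C3 and C9 is drawn single on both sides. The reacting atoms O1, C9, C3 and C8 form a ring of four atoms at the transition state.

What has to be known before anything else? The geometry of the saddle point, starting from the bonds that give way. The optimised reactant has C3-C8 at 1.54 Å at the reactant end of the path, and the saddle point has C3-C8 at 2.09 Å at the transition state. On this carbon-carbon distance, the forecast of 2.10 Å for C3-C8 came out 0.01 Å too long, which counts as a hit. How does the carbon-oxygen bond compare? It starts as C9-O1 at 1.43 Å at the reactant end of the path, and the saddle point shows C9-O1 at 2.48 Å at the transition state. The forecast of 2.02 Å for C9-O1 came out 0.46 Å too short. The two new contacts appear there as C9-C8 at 2.31 Å and C3-O1 at 2.08 Å.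

Lengths alone do not say how much bonding is left, and that calls for a convention: charges are IAO charges and bond orders are Wiberg bond orders in the IAO basis. Among the breaking bonds, the bond order of C3-C8 at the transition state, 0.39, is larger than that of C9-O1, 0.09. Among the forming ones, the bond order of C9-C8 at the transition state, 0.22, and that of C3-O1, 0.25, are about the same. How far has each breaking bond travelled? In the calculation, C9-O1 has covered 91% of the way to its product bond order at the transition state, while C3-C8 has covered 61% of the way to its product bond order. As for the sequence, along the path C3-C8 lags behind C9-O1. Where does the charge sit meanwhile? The calculation assigns O1 with a charge of -0.41 e at the reactant end of the path and then O1 with a charge of -0.66 e at the transition state. For its former partner it has C9 with a charge of 0.19 e at the reactant end of the path and C9 with a charge of 0.10 e at the transition state.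

Where on the path does the saddle point then stand? Computed over all four bonds, on average the four forming and breaking bonds stand at 49% of their change in bond order. Concerning its position, the blind forecast that the transition state would be central holds: the transition state is central.

The remaining question is how high the saddle point lies, and an energy needs its frame: what follows is electronic energy at B3LYP-D3(BJ)/def2-SVP in the gas phase wherever nothing else is named, with each barrier counted from the minimum at the reactant end of the path. The two ends of the path are separated by a reaction energy of 5.7 kcal/mol in electronic energy between the minima at the two ends of the path at B3LYP-D3(BJ)/def2-SVP in the gas phase. At this level, reactant and product lie further apart in energy than the forecaster expected. Single points on the same geometries yield a 95.7 kcal/mol barrier in electronic energy above the minimum at the reactant end of the path at M06-2X/def2-TZVP//B3LYP-D3(BJ)/def2-SVP in the gas phase. A second functional yields a 94.7 kcal/mol barrier in electronic energy above the minimum at the reactant end of the path at ωB97M-V/def2-TZVP//B3LYP-D3(BJ)/def2-SVP in the gas phase. The optimisation level itself has an 89.7 kcal/mol barrier in electronic energy above the minimum at the reactant end of the path at B3LYP-D3(BJ)/def2-SVP in the gas phase. Against that height, the blind forecast of 58.0 kcal/mol for the barrier in electronic energy above the minimum at the reactant end of the path at B3LYP-D3(BJ)/def2-SVP in the gas phase came out 31.7 kcal/mol too low.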